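`C/[N:2]=[C:9](\C1CC1)[O:6][C:3](C)=O`

N2-C3 to be made and O6-C3 to be broken: these are the bonds at stake in the reaction `C/[N:2]=[C:9](\C1CC1)[O:6][C:3](C)=O>>C[N:2]([C:9](C1CC1)=[O:6])[C:3](C)=O`. As drawn, from left to right, this step is a Mumm rearrangement.

The reactant is built around C9, which carries three things: a double bond to N2, a single bond to O6, and a cyclopropyl group attached through one of its ring carbons. N2 bears a methyl group and, beyond its double bond to C9, nothing else; it has no hydrogen. O6 is a bridge between two carbons, with C9 on one side and C3 on the other. C3 is the carbon of an acetyl group: it holds a methyl group and a double bond to its own carbonyl oxygen, an atom outside the bonds that change.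

In this step the acetyl group passes from O6 to N2. O6-C3 breaks and N2-C3 forms, and C3 keeps its methyl group and its carbonyl oxygen. In the same step, C9-O6 rises to a double bond and C9-N2 drops to a single bond, so the double bond at C9 changes its partner from nitrogen to oxygen. The three-membered ring is drawn intact on both sides, and no bond of it changes.

New in the product is the N2-C3 bond: N2 now bears three carbons, namely its methyl carbon, C3 and C9, and O6 is the carbonyl oxygen of C9. The product is an imide. Both sides are neutral as drawn, and reactant and product are isomers.

Both barriers are electronic energies in the gas phase, counted from the reactant at its lowest located minimum, on geometries from B3LYP-D3(BJ)/def2-SVP. Between M06-2X/def2-TZVP and ωB97M-V/def2-TZVP this step's barrier moves by -2.3 kcal/mol: from 20.6 kcal/mol to 18.3 kcal/mol. Over 39 steps of the class, computed alike, that change has a median of -2.5 kcal/mol; its middle eight tenths run from -2.9 kcal/mol to -2.1 kcal/mol: this step lies inside that span. Add the class's median to a barrier at M06-2X/def2-TZVP: in eight of ten or more of these steps the sum lay within 0.4 kcal/mol of the barrier at ωB97M-V/def2-TZVP; on a next step of the class allow for as much. Tried on this step: 18.1 kcal/mol expected, 18.3 kcal/mol found at ωB97M-V/def2-TZVP: off by 0.2 kcal/mol, inside the allowance.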